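Which bonds have to be made and broken, between which labelled atoms, in `C/[N+:7]([CH2-:1])=[CH:9]/C#N.CO/[CH:2]=[CH:5]/C>>CO[C@H:2]1[C@H:9](C#N)[N:7](C)[CH2:1][C@@H:5]1C`?

The step drawn here, read from left to right, is a 1,3-dipolar cycloaddition of an azomethine ylide to an alkene.

C9-C2 and C1-C5 are the new bonds, each a carbon-carbon single bond on the product side. C2-C5 drops to a single bond, and no atom leaves either molecule. The ylide on the left is an open chain of C1, N7 and C9. N7 bears a formal positive charge and a methyl group. C1 is a methylene end with a formal negative charge. C9 holds one hydrogen and the cyano group, and the nitrogen is double-bonded to it. The alkene is the other molecule on the left: C2 bears a methoxy group and one hydrogen, C5 a methyl group and one hydrogen. The product is a neutral, saturated five-membered ring with one nitrogen. Its nitrogen has three single bonds and no formal charge, and the double bond it had to the cyano-bearing carbon is gone. In that ring, C2, C9 and C5 are stereocentres, and C1 is a methylene group between the nitrogen and C5.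

Reaction energies are differences between the separate, relaxed molecules of the two sides; the geometries come from B3LYP-D3(BJ)/def2-SVP and stay the same at both levels; the energies are electronic, in the gas phase. From B3LYP-D3(BJ)/def2-SVP to B3LYP-D3(BJ)/def2-TZVP this step's reaction energy goes from -53.4 kcal/mol to -47.4 kcal/mol; the shift is +6.0 kcal/mol. In this class, with 449 steps counted, the shift has its median at +6.7 kcal/mol; +5.9 kcal/mol to +8.0 kcal/mol holds eight of ten; this step, one of those counted, lies inside that span. On a further step of the class, the class's rule gives that step's reaction energy at B3LYP-D3(BJ)/def2-TZVP as the one at B3LYP-D3(BJ)/def2-SVP plus 6.7 kcal/mol, with a margin of 1.3 kcal/mol, that span's farthest reach from its median; the margin tells how well the one level can stand in for the other in this class, not how accurate either is. This step by the rule: -53.4 kcal/mol plus 6.7 kcal/mol comes to -46.7 kcal/mol; at B3LYP-D3(BJ)/def2-TZVP the calculation gives -47.4 kcal/mol; the difference, 0.7 kcal/mol, is inside the margin. For steps of this kind the more reliable ωB97M-V/def2-TZVP puts the reaction energy about 14 kcal/mol lower than B3LYP-D3(BJ)/def2-TZVP does, which would make it about -61 kcal/mol for this step.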